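How far does the barrier for losing carbon monoxide from this small molecule depend on the kind of calculation, and what should I allow for on the next step of its kind?

Let us begin with the groups on the reacting atoms, which you can read straight from the reaction as drawn: `[H]/N=[CH:5]/[C:6](=[O:1])[NH:2]N>>[O+:1]#[C-:6].[H]/N=[CH:5]/[NH:2]N`. Steps of two public data sets, computed anew, with the same pattern of forming, breaking and order-changing bonds between the same elements make up its class.

The reactant is an open chain. C6 is the carbonyl carbon: it carries O1 by a double bond and has two single bonds, one to C5 and one to N2, and it bears no hydrogen. C5, next to it, bears one hydrogen and a double bond to an imine nitrogen, and that nitrogen carries a hydrogen of its own. N2, on the other side of C6, bears one hydrogen and an amino group.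

Now the changes. C6 has to leave the chain, so both of its single bonds go: C6-C5 breaks and N2-C6 breaks. The two atoms that were its neighbours become joined, as a new bond N2-C5 forms. At the saddle point N2, C5 and C6 form a three-membered ring, and C6-O1, which also changes, lies outside it.

Two products appear. One is carbon monoxide, in which C6 bears O1 alone, by a triple bond, with a formal negative charge on C6 and a formal positive charge on O1. The other is the shortened chain `[H]/N=[CH:5]/[NH:2]N`, in which C5 now bears N2 directly.

Both barriers are electronic energies in the gas phase, counted from the minimum at the reactant end of the path, on geometries from B3LYP-D3(BJ)/def2-SVP. This step's barrier is 86.6 kcal/mol at B3LYP/def2-SVP and 86.3 kcal/mol at B3LYP-D3(BJ)/def2-SVP: it moves by -0.3 kcal/mol. Among the 58 steps of its class computed alike the median move is -0.6 kcal/mol; between -1.3 kcal/mol and -0.1 kcal/mol lie eight of ten: this step lies inside that span. In eight of ten or more of these steps the class's median, added to the barrier at B3LYP/def2-SVP, gave the barrier at B3LYP-D3(BJ)/def2-SVP to within 0.7 kcal/mol: on a next step of the class computed alike allow for that much. On this step itself 86.6 kcal/mol with the median added gives 86.0 kcal/mol, 0.3 kcal/mol from the 86.3 kcal/mol at B3LYP-D3(BJ)/def2-SVP: within that allowance; taken as it is, the barrier at B3LYP/def2-SVP misses that at B3LYP-D3(BJ)/def2-SVP by 0.3 kcal/mol; this step is itself among the 58 steps counted.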